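Look at the two molecules with me before any energy comes up. The first is `CC(C)(C)OC(=O)[CH:2]=[N+:6]=[N-:1]`. Its reacting carbon C2 carries one hydrogen and sits next to the carbonyl of a tert-butyl ester group; on its other side stand N6, drawn with a positive formal charge, and the terminal N1, drawn with a negative one. The second is `Br[C:3]#[CH:8]`, where C3 bears the bromine and C8 bears a hydrogen. What has to happen? C2-C8 forms and N1-C3 forms, and you arrive at `CC(C)(C)OC(=O)[C@@H:2]1[N:6]=[N:1][C:3](Br)=[CH:8]1`. At the saddle point the reacting atoms form a ring of five atoms.

Now the questions. How high is the barrier? In which kind of energy do you quote it, and from where do you count?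

You need a convention, and here it is: energies are given in electronic energy at ωB97M-V/def2-TZVP//B3LYP-D3(BJ)/def2-SVP in the gas phase, unless something else is named, and a barrier is counted from the separated molecules. For the bare climb the calculation finds a barrier of 18.0 kcal/mol in electronic energy above the separated molecules at ωB97M-V/def2-TZVP//B3LYP-D3(BJ)/def2-SVP in the gas phase.

What does zero-point energy do? You get a barrier of 18.7 kcal/mol in electronic energy with zero-point energy above the separated molecules at ωB97M-V/def2-TZVP//B3LYP-D3(BJ)/def2-SVP in the gas phase. And the thermal terms? Next comes a barrier of 18.2 kcal/mol in enthalpy above the separated molecules at ωB97M-V/def2-TZVP//B3LYP-D3(BJ)/def2-SVP in the gas phase.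

Which quantity enters a rate expression? The free energy of activation is the difference in free energy between the saddle point and the chosen starting point. Computed for this pair, it is a barrier of 29.3 kcal/mol in free energy (harmonic, 1 atm) above the separated molecules at ωB97M-V/def2-TZVP//B3LYP-D3(BJ)/def2-SVP in the gas phase. Treat the low modes differently and you read a barrier of 30.3 kcal/mol in free energy (low modes after Grimme, 1 atm) above the separated molecules at ωB97M-V/def2-TZVP//B3LYP-D3(BJ)/def2-SVP in the gas phase. Change the standard state as well, and the same saddle point shows a barrier of 28.4 kcal/mol in free energy (low modes after Grimme, 1 M) above the separated molecules at ωB97M-V/def2-TZVP//B3LYP-D3(BJ)/def2-SVP in the gas phase.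

Now the starting point. Which number do you get when you count from the complex of the two partners? The optimised structures yield a barrier of 22.2 kcal/mol in electronic energy above the complex of the two partners at ωB97M-V/def2-TZVP//B3LYP-D3(BJ)/def2-SVP in the gas phase. For the last kind of energy you met above, the same count comes to a barrier of 23.6 kcal/mol in free energy (low modes after Grimme, 1 M) above the complex of the two partners at ωB97M-V/def2-TZVP//B3LYP-D3(BJ)/def2-SVP in the gas phase.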